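How high is the barrier for this step, and which number do I quote as the barrier?

Here is the step as drawn: `COB(OC)[C@H]1C[C@H:1]2[CH:2]=[N:7][C@:5]1(C)[N:6]=[N:3]2>>COB(OC)[C@H]1C[CH:1]=[CH:2][N:7]=[C:5]1C.[N:3]#[N:6]`. C5 carries a methyl group and stands next to the ring carbon that carries the dimethoxyboryl group. C1 carries a hydrogen and is joined to a methylene group. N3 and N6 form the azo bridge between C1 and C5, and C2 and N7 form the imine bridge between the same two atoms.

As drawn, from left to right, this step is a retro-Diels-Alder loss of dinitrogen from the bicyclic adduct of an azine and an alkene.

C5-N6 and N3-C1 break, so N3 and N6 leave as dinitrogen. C1-C2 rises to a double bond, C5-N7 rises to a double bond, and C2-N7 drops to a single bond.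

The forecaster argued that the driving force would be strong because a nitrogen triple bond and a conjugated system would appear and two weak carbon-nitrogen single bonds would go. The forecaster reasoned that the triple bond of dinitrogen would be largely developed at the transition state. It thought the breaking bonds would be weakened by their place next to the azo group. It expected the methyl group on C5 and the imine unit at C2 to stabilise the developing double bonds. The boron group was thought to be remote and electronically neutral. It concluded that these effects would keep the barrier down.

Now we need a common footing. Barriers are counted from the reactant at its lowest located minimum; unless something else is named they are given in electronic energy, in the gas phase, at ωB97M-V/def2-TZVP//B3LYP-D3(BJ)/def2-SVP. The calculation finds a barrier of 11.6 kcal/mol in electronic energy above the reactant at its lowest located minimum at ωB97M-V/def2-TZVP//B3LYP-D3(BJ)/def2-SVP in the gas phase. The blind forecast of 22.0 kcal/mol for the barrier in electronic energy above the reactant at its lowest located minimum at ωB97M-V/def2-TZVP//B3LYP-D3(BJ)/def2-SVP in the gas phase came out 10.4 kcal/mol too high.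

That figure is bare electronic energy, so let us walk through the other kinds. Zero-point energy is the energy of vibration that a molecule keeps even in its lowest state. With that term the step shows a barrier of 9.8 kcal/mol in electronic energy with zero-point energy above the reactant at its lowest located minimum at ωB97M-V/def2-TZVP//B3LYP-D3(BJ)/def2-SVP in the gas phase. Enthalpy comes next, with a barrier of 10.1 kcal/mol in enthalpy above the reactant at its lowest located minimum at ωB97M-V/def2-TZVP//B3LYP-D3(BJ)/def2-SVP in the gas phase. Free energy brings a barrier of 9.6 kcal/mol in free energy (harmonic, 1 atm) above the reactant at its lowest located minimum at ωB97M-V/def2-TZVP//B3LYP-D3(BJ)/def2-SVP in the gas phase. The treatment of the low modes gives a barrier of 9.6 kcal/mol in free energy (low modes after Grimme, 1 atm) above the reactant at its lowest located minimum at ωB97M-V/def2-TZVP//B3LYP-D3(BJ)/def2-SVP in the gas phase. The standard state gives a barrier of 9.6 kcal/mol in free energy (harmonic, 1 M) above the reactant at its lowest located minimum at ωB97M-V/def2-TZVP//B3LYP-D3(BJ)/def2-SVP in the gas phase. With both changes we reach a barrier of 9.6 kcal/mol in free energy (low modes after Grimme, 1 M) above the reactant at its lowest located minimum at ωB97M-V/def2-TZVP//B3LYP-D3(BJ)/def2-SVP in the gas phase.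

Now keep the geometries and change the method. The barrier in electronic energy above the reactant at its lowest located minimum in the gas phase, always with the saddle point and the minima on both sides as optimised at B3LYP-D3(BJ)/def2-SVP, comes to 7.9 kcal/mol at B3LYP-D3(BJ)/def2-SVP, 7.9 kcal/mol at B3LYP/6-31G(d), 10.5 kcal/mol at PBE0-D3(BJ)/def2-TZVP, 12.4 kcal/mol at ωB97X-D/def2-SVP and 11.6 kcal/mol at ωB97M-V/def2-TZVP. Taking each method in turn, going from B3LYP-D3(BJ)/def2-SVP to B3LYP/6-31G(d)//B3LYP-D3(BJ)/def2-SVP, in electronic energy in the gas phase, moves the barrier, counted from the reactant at its lowest located minimum, by 0.0 kcal/mol, which counts as about the same. Next, going from B3LYP-D3(BJ)/def2-SVP to PBE0-D3(BJ)/def2-TZVP//B3LYP-D3(BJ)/def2-SVP, in electronic energy in the gas phase, raises the barrier, counted from the reactant at its lowest located minimum, by 2.6 kcal/mol. Finally, going from B3LYP-D3(BJ)/def2-SVP to ωB97X-D/def2-SVP//B3LYP-D3(BJ)/def2-SVP, in electronic energy in the gas phase, raises the barrier, counted from the reactant at its lowest located minimum, by 4.5 kcal/mol.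

Where does the step lead? The path ends with a -36.9 kcal/mol reaction energy in electronic energy between the minima at the two ends of the path at ωB97M-V/def2-TZVP//B3LYP-D3(BJ)/def2-SVP in the gas phase. The method of the geometries gives a -34.7 kcal/mol reaction energy in electronic energy between the minima at the two ends of the path at B3LYP-D3(BJ)/def2-SVP in the gas phase. Separation brings a -34.3 kcal/mol reaction energy in electronic energy between the separate, relaxed molecules of the two sides at ωB97M-V/def2-TZVP//B3LYP-D3(BJ)/def2-SVP in the gas phase. The blind forecast of -55.0 kcal/mol for the reaction energy in electronic energy between the separate, relaxed molecules of the two sides at ωB97M-V/def2-TZVP//B3LYP-D3(BJ)/def2-SVP in the gas phase came out 20.7 kcal/mol too low.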